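Let us put the reactant on the board as it stands at its own end of the path, every bond still as drawn: `[H]/N=[C:8](/C)[C@H:3](O)[C:9](O)=[O:1]`. The imine carbon C8 carries a methyl group and is joined to C3. C3 bears a hydroxyl group and a hydrogen, and is joined in turn to the carboxyl carbon C9. C9 holds a hydroxyl group and the carbonyl oxygen O1. Next to it we draw the product, `[H]/N=[C:8](/C)[O:1]/[C:9](O)=[CH:3]/O`. There C8 hangs on O1, and C3 and C9 share a double bond.

So the imine carbon moves from carbon to oxygen. C8-O1 forms and C3-C8 breaks. In the drawings C3-C9 rises to a double bond, and C9-O1 drops to a single bond. The reacting atoms O1, C9, C3 and C8 close a ring of four atoms at the transition state.

What do we want to know? Where on the path does the transition state lie? How far has each of the two bonds to C8 come there? How high is the barrier?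

Two conventions go in the corner of the board. For the energies, the level is B3LYP-D3(BJ)/def2-SVP in the gas phase and the energies are given in electronic energy, unless something else is named; a barrier is counted from the minimum at the reactant end of the path. For the bonds, by bond order is meant the Wiberg bond order in the IAO basis.

Now we walk along the path and keep our eyes on C8 and its two partners, C3 and O1. Our opening stop shows where these atoms stand: at 1% of the stretch of the path in which the bonds change the electronic energy at B3LYP-D3(BJ)/def2-SVP in the gas phase is 25.5 kcal/mol above the minimum at the reactant end of the path, with C8-O1 at 2.44 Å (bond order 0.03), C3-C8 at 1.74 Å (0.83).

Next we look for the top. In the calculation, the transition state comes at 62% of the stretch of the path in which the bonds change. We look at the same two distances at that place: at 62% of the stretch of the path in which the bonds change the electronic energy at B3LYP-D3(BJ)/def2-SVP in the gas phase is 67.9 kcal/mol above the minimum at the reactant end of the path, with C8-O1 at 1.90 Å (bond order 0.36), C3-C8 at 2.26 Å (0.26). Which of the two bonds to C8 has come further at this point? By the computed bond orders, C3-C8 is further along than C8-O1 at the transition state. Each bond also has its own midpoint along the way: C3-C8 reaches half of its change at 48% of the stretch of the path in which the bonds change, and C8-O1 reaches half of its change at 68% of that stretch. Does the path show any break between these changes? Here along the path the bonds change in one stage. As for the place of the saddle point, judged by how far the bond changes have come, the transition state is central.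

How high is it, then? The path's own top corresponds to a barrier of 67.9 kcal/mol in electronic energy above the minimum at the reactant end of the path at B3LYP-D3(BJ)/def2-SVP in the gas phase. On the same geometries, the second method yields a barrier of 72.1 kcal/mol in electronic energy above the minimum at the reactant end of the path at ωB97M-V/def2-TZVP//B3LYP-D3(BJ)/def2-SVP in the gas phase.

What remains is the product side of the path. There we look once again at C8, at its new partner O1 and at the carbon it has left, C3. Close to the end of the stretch, at 98% of the stretch of the path in which the bonds change the electronic energy at B3LYP-D3(BJ)/def2-SVP in the gas phase is 40.5 kcal/mol above the minimum at the reactant end of the path, with C8-O1 at 1.46 Å (bond order 0.88), C3-C8 at 2.50 Å (0.03).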